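`CC(C)/[CH:4]=[S+:3]/[O-:9].CCOC(=O)[C:2]#[CH:5]`

Okay, the structures. C4 carries a hydrogen and an isopropyl group and is double-bonded to S3. S3 carries O9, with a formal positive charge on sulfur and a formal negative charge on oxygen. On the other partner, C2 carries the ethyl ester group, and C5 is the terminal carbon with its hydrogen, joined to C2 by a triple bond. The step as drawn: `CC(C)/[CH:4]=[S+:3]/[O-:9].CCOC(=O)[C:2]#[CH:5]>>CCOC(=O)[C:2]1=[CH:5][C@@H:4](C(C)C)[S:3][O:9]1`. The step drawn here, read from left to right, is a 1,3-dipolar cycloaddition of a sulfine (a thiocarbonyl oxide) to an alkyne.

I read the changes off the drawing. C4-C5 forms and O9-C2 forms, so a ring of five atoms closes: C2, C5, C4, S3, O9. C4-S3 drops to a single bond. C5-C2 ends as a double bond.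

One saddle point lies between these two ends. How high is it? What does each kind of energy make of that height? From where do I count it?

I fix the convention now. The level is ωB97M-V/def2-TZVP//B3LYP-D3(BJ)/def2-SVP in the gas phase and the energies are given in electronic energy, unless something else is named; a barrier is counted from the separated molecules.

The calculation finds a barrier in electronic energy above the separated molecules at ωB97M-V/def2-TZVP//B3LYP-D3(BJ)/def2-SVP in the gas phase that comes to 18.8 kcal/mol.

Zero-point energy is the vibrational energy that a molecule keeps even in its lowest vibrational state. With it included, the saddle point has a barrier in electronic energy with zero-point energy above the separated molecules at ωB97M-V/def2-TZVP//B3LYP-D3(BJ)/def2-SVP in the gas phase that comes to 19.6 kcal/mol.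

Enthalpy is next, and I note a barrier in enthalpy above the separated molecules at ωB97M-V/def2-TZVP//B3LYP-D3(BJ)/def2-SVP in the gas phase that comes to 19.2 kcal/mol.

Next I read a barrier in free energy (harmonic, 1 atm) above the separated molecules at ωB97M-V/def2-TZVP//B3LYP-D3(BJ)/def2-SVP in the gas phase that comes to 32.1 kcal/mol.

I turn to the low modes. Their treatment brings a barrier in free energy (low modes after Grimme, 1 atm) above the separated molecules at ωB97M-V/def2-TZVP//B3LYP-D3(BJ)/def2-SVP in the gas phase that comes to 33.3 kcal/mol.

The standard state is the last switch. For the harmonic modes it leaves a barrier in free energy (harmonic, 1 M) above the separated molecules at ωB97M-V/def2-TZVP//B3LYP-D3(BJ)/def2-SVP in the gas phase that comes to 30.2 kcal/mol. For the treated low modes it leaves a barrier in free energy (low modes after Grimme, 1 M) above the separated molecules at ωB97M-V/def2-TZVP//B3LYP-D3(BJ)/def2-SVP in the gas phase that comes to 31.4 kcal/mol.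

Now back to my third question. I move the zero, and the saddle point has a barrier in electronic energy above the complex of the two partners at ωB97M-V/def2-TZVP//B3LYP-D3(BJ)/def2-SVP in the gas phase that comes to 23.4 kcal/mol.

The enthalpy counterpart is a barrier in enthalpy above the complex of the two partners at ωB97M-V/def2-TZVP//B3LYP-D3(BJ)/def2-SVP in the gas phase that comes to 22.5 kcal/mol.

For free energy I note a barrier in free energy (harmonic, 1 atm) above the complex of the two partners at ωB97M-V/def2-TZVP//B3LYP-D3(BJ)/def2-SVP in the gas phase that comes to 26.1 kcal/mol.

With the low modes treated, I note a barrier in free energy (low modes after Grimme, 1 atm) above the complex of the two partners at ωB97M-V/def2-TZVP//B3LYP-D3(BJ)/def2-SVP in the gas phase that comes to 25.0 kcal/mol.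

How far apart do the two zeros lie? Counted from the complex of the two partners the barrier in electronic energy at B3LYP-D3(BJ)/def2-SVP in the gas phase is 8.9 kcal/mol higher than counted from the separated molecules. Keep basis-set superposition in mind: with a double-zeta basis, partners that sit close use each other's basis functions, so the complex and the saddle point both come out a few kcal/mol too low relative to the separated molecules.

Where does the step lead? The step has a reaction energy of -60.9 kcal/mol in electronic energy between the minima at the two ends of the path at B3LYP-D3(BJ)/def2-SVP in the gas phase. It also has a reaction energy of -52.5 kcal/mol in electronic energy between the minima at the two ends of the path at ωB97M-V/def2-TZVP//B3LYP-D3(BJ)/def2-SVP in the gas phase.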